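`CC(=O)[N-:7][N+:3](C)=[CH2:8].Clc1ccc([C:4]#[CH:6])cc1>>CC(=O)[N:7]1[N:3](C)[CH2:8][C:4](c2ccc(Cl)cc2)=[CH:6]1`

`CC(=O)[N-:7][N+:3](C)=[CH2:8].N#CC[C:4]#[CH:6]>>CC(=O)[N:7]1[N:3](C)[CH2:8][C:4](CC#N)=[CH:6]1`

Read from left to right, both reactions drawn here are of one class: each is a 1,3-dipolar cycloaddition of an azomethine imine to an alkyne.

The single change between the two structures is the group on C4 of the alkyne: the 4-chlorophenyl member carries a benzene ring there, with chlorine on the ring carbon opposite the one bound to C4, and the cyanomethyl member carries a methylene carbon bearing a cyano group. The azomethine imine is the same molecule in both reactions, `CC(=O)[N-:7][N+:3](C)=[CH2:8]`. Its N7 bears the formal negative charge and an acetyl group, its N3 bears the formal positive charge and a methyl group, and N3 is double-bonded to the methylene carbon C8. In each alkyne, C4 is triple-bonded to C6, and C6 bears a hydrogen atom. Both reactions as drawn make the same two new bonds: C8-C4 forms, and N7-C6 forms. In the same step, C8-N3 drops to a single bond and the triple bond C4-C6 becomes a double bond. The varied group therefore stands directly on an atom of a forming bond, and C6 at the other alkyne end keeps its hydrogen atom. Each product is a neutral five-membered ring with two adjacent nitrogen atoms and one carbon-carbon double bond. Around that ring run N7, N3, C8, C4 and C6, with the acetyl group on N7, the methyl group on N3 and the varied group on C4.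

The two barriers have the same kind of zero: the separated molecules; each structure is the one optimised at B3LYP-D3(BJ)/def2-SVP, whatever the level of its energy; all barriers here are electronic energies in the gas phase; gaps of 1.0 kcal/mol or less are left uncalled.

For the 4-chlorophenyl member the barrier at M06-2X/def2-TZVP is 13.8 kcal/mol, for the cyanomethyl member it is 11.7 kcal/mol; the cyanomethyl member's is the lower by 2.1 kcal/mol.

At ωB97M-V/def2-TZVP one finds a barrier of 13.2 kcal/mol for the 4-chlorophenyl member and of 11.3 kcal/mol for the cyanomethyl member, a gap of 1.9 kcal/mol with the cyanomethyl member as the lower.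

Going from M06-2X/def2-TZVP to ωB97M-V/def2-TZVP, the barrier of the 4-chlorophenyl member moves by -0.6 kcal/mol, that of the cyanomethyl member by -0.4 kcal/mol; with its sign, as the cyanomethyl member's barrier less the 4-chlorophenyl member's, the gap reads -2.1 kcal/mol and then -1.9 kcal/mol: a move of 0.2 kcal/mol.

Taking the counted pairs of the class together, 259 pairs of 252 reactions, the sizes of the moves have these medians: 1.0 kcal/mol for a barrier, 0.2 kcal/mol for a gap; for eight of ten gaps the move is 0.4 kcal/mol or less; 197 of the pairs have a gap that is called at M06-2X/def2-TZVP: at ωB97M-V/def2-TZVP the order is kept in 196 of these, turned round in none and too close to call in 1; this pair is among those counted.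

Turning to a further pair of the class, carry the gap over from M06-2X/def2-TZVP to ωB97M-V/def2-TZVP unchanged and allow 0.4 kcal/mol, which covers eight cases of ten; a single barrier is another matter: its median move, 1.0 kcal/mol, is at least twice the gap's, 0.2 kcal/mol; none of these numbers says how accurate either level is.

The gap of this pair moves by 0.2 kcal/mol, which lies within the 0.4 kcal/mol that covers eight cases of ten; the pair's order holds: the cyanomethyl member has the lower barrier at M06-2X/def2-TZVP and at ωB97M-V/def2-TZVP.

How often such an estimate holds was counted on some computed cases of the class; for further cases it may hold less often.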